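`CC[C@@H:1](c1ccncc1)[C:9](=O)[CH:7]=[N+:6]=[N-:8]`

Groups at the reacting end, as drawn: C1 carries one hydrogen, an ethyl group and a pyridine ring, and C1 is bonded to the ketone carbon C9, whose other carbon neighbour is the diazo carbon C7: `CC[C@@H:1](c1ccncc1)[C:9](=O)[CH:7]=[N+:6]=[N-:8]>>CC[C@@H:1](c1ccncc1)[CH:7]=[C:9]=O.[N:6]#[N:8]`. The step drawn here, read from left to right, is a Wolff rearrangement.

The reactant is one molecule, a diazo ketone. The pyridine ring has six ring atoms, and its ring nitrogen stands opposite the ring carbon bonded to C1. C1 is a stereocentre. C9 bears the carbonyl oxygen. C7 bears one hydrogen and N6, and the chain C7, N6, N8 is the diazo group, drawn with a formal plus on N6 and a formal minus on N8.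

Which bonds change? Two bonds break and one forms. C1-C9 breaks and C1-C7 forms, so C1 swaps the carbonyl carbon for the diazo carbon as its neighbour. C7-N6 breaks, and that separates N6 and N8 from the carbon chain as a molecule of their own. C9-C7 rises to a double bond, and N6-N8 rises to a triple bond. All of these changes belong to the one step drawn.

Two molecules stand on the right. New in the organic product is the ketene unit: C7 bears its hydrogen, C1 and a double bond to C9, and C9 bears C7 and the oxygen, with a double bond to each. The second product is dinitrogen, and the formal charges are gone. At C1 the drawing puts C7 where C9 stood, with the ethyl group, the pyridine ring and the hydrogen still in place.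

In this class one molecule passes through the saddle point; level, geometries and harmonic frequencies: B3LYP-D3(BJ)/def2-SVP, gas phase; both barriers count from the reactant at its lowest located minimum. Zero-point energy is what a molecule's vibrations keep at absolute zero; a barrier takes in its change from starting point to saddle point. In electronic energy 43.5 kcal/mol, with zero-point energy 39.7 kcal/mol: this reaction's correction comes to -3.8 kcal/mol. 104 reactions of the class are counted: their median correction is -3.6 kcal/mol, and four of five run from -3.9 kcal/mol to -3.3 kcal/mol. For a further reaction of the class: its electronic barrier less 3.6 kcal/mol, margin 0.3 kcal/mol: enough in at least four of five counted reactions. What the median correction gives here, 39.9 kcal/mol, misses the computed 39.7 kcal/mol by 0.2 kcal/mol: inside the margin. This step's electronic barrier is better taken from ωB97M-V/def2-TZVP, which on the same geometries gives 32.6 kcal/mol.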